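All the forecaster had were the drawn structures and the bonds that change; it had no energy, no length and no charge from any calculation. A chemist looking at a proposed step starts in the same place, with the molecules on the page. The step as drawn is `FC(F)[CH2:5][OH:4].Fc1ccccc1C[CH:6]=[O:7]>>FC(F)[CH:5]=[O:4].Fc1ccccc1C[CH2:6][OH:7]`.

As drawn, from left to right, this step is an uncatalysed transfer of two hydrogens from an alcohol to a carbonyl group.

Partner A is `[OH:4][CH2:5]C(F)F`, which bears H5, O4, C5 and H4, and partner B is `[O:7]=[CH:6]Cc1ccccc1F`, which bears C6 and O7. Reading the drawing, H5 moves from C5 to C6 and H4 moves from O4 to O7. C5-O4 rises to a double bond and C6-O7 drops to a single bond. The difluoromethyl group stands on C5, and a methylene carrying a fluorinated benzene ring stands on C6.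

The forecaster reasoned that H5 would travel as a hydride and H4 as a proton. It thought both carbons would change hybridization at once. It argued that the hydrogen on C5 would be reluctant to leave beside the difluoromethyl group. The forecaster judged that C6 would be a fairly ordinary acceptor. It mistakenly assumed that a carbonyl with no metal or acid beside it would stay unpolarized (such a carbonyl is unactivated but still polar), and it guessed a figure for the barrier from that. The forecaster concluded that swapping a fluorinated alcohol for a fluorinated aldehyde would be uphill. The transition state should therefore be late and should look like the products. H4 should already stand closer to O7 than to O4, and the forecaster guessed a length for each of those two bonds.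

Now to the calculation. Here, unless something else is named, barriers are counted from the complex of the two partners and given in electronic energy, in the gas phase, at ωB97M-V/def2-TZVP//B3LYP-D3(BJ)/def2-SVP. Among the orbitals of the two molecules, the gap from the HOMO of partner A to the LUMO of partner B at B3LYP-D3(BJ)/def2-SVP, 6.9 eV, is smaller than the gap from the HOMO of partner B to the LUMO of partner A at B3LYP-D3(BJ)/def2-SVP, 7.8 eV. Bending both molecules into shape has its price: the electronic distortion energy of partner A at B3LYP-D3(BJ)/def2-SVP in the gas phase, 58.5 kcal/mol, is larger than that of partner B, 16.6 kcal/mol. The bent pair then has an electronic interaction energy of -54.2 kcal/mol between the two distorted partners at the transition state at B3LYP-D3(BJ)/def2-SVP in the gas phase.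

Started from the separated molecules, the climb is a barrier that comes to 20.8 kcal/mol in electronic energy above the separated molecules at B3LYP-D3(BJ)/def2-SVP in the gas phase. Started from the complex, the calculation arrives at a barrier that comes to 39.6 kcal/mol in electronic energy above the complex of the two partners at ωB97M-V/def2-TZVP//B3LYP-D3(BJ)/def2-SVP in the gas phase. The blind forecast of 38.0 kcal/mol for the barrier in electronic energy above the complex of the two partners at ωB97M-V/def2-TZVP//B3LYP-D3(BJ)/def2-SVP in the gas phase turned out 1.6 kcal/mol too low, which counts as a hit. Next comes a reaction energy that comes to 12.3 kcal/mol in electronic energy between the minima at the two ends of the path at ωB97M-V/def2-TZVP//B3LYP-D3(BJ)/def2-SVP in the gas phase.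

The top of the climb carries a single imaginary frequency of 1388i cm-1, and the path has a single stage. The geometry of that structure is what a chemist wants to see. For the new bond to O7, the calculation has H4-O7 at 0.97 Å at the product end of the path. The optimised structure has H4-O7 at 1.13 Å at the transition state. The forecast of 1.13 Å for H4-O7 turned out exactly right, which counts as a hit.

On the side that H4 leaves, the path starts from O4-H4 at 0.98 Å at the reactant end of the path. The optimised structure then has O4-H4 at 1.27 Å at the transition state; the forecast of 1.28 Å for O4-H4 turned out 0.01 Å too long, which counts as a hit. The other hydrogen has H5-C5 at 1.34 Å and H5-C6 at 1.36 Å.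

For what follows, the charges are IAO charges and the bond orders are of Wiberg's kind, in the IAO basis, at B3LYP-D3(BJ)/def2-SVP. Charge moves across as well: partner A has given up 0.15 e of charge at the transition state, and partner B has taken up 0.15 e of charge at the transition state. The carbon C5 shows C5 with a charge of -0.05 e at the reactant end of the path and C5 with a charge of 0.10 e at the transition state. Its counterpart C6 shows C6 with a charge of 0.29 e at the reactant end of the path and C6 with a charge of 0.16 e at the transition state.

The two carbon-oxygen bonds stand at a C5-O4 bond order of 1.35 and a C6-O7 bond order of 1.29. Around H5 and H4, the bond order of H5-C5 at the transition state, 0.47, is larger than that of O4-H4, 0.36, and the bond order of H4-O7 at the transition state, 0.51, is larger than that of H5-C6, 0.45.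

How far along are the bonds that carry the two hydrogens? H4-O7 and O4-H4 are about equally far along at the transition state, and at the transition state, H5-C5 and H5-C6 are about equally far along. The four forming and breaking bonds have made 52% of their change in bond order on average at the transition state. The blind forecast that the transition state would be late does not hold: the transition state is central.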